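Let us put the step on the board: `[CH:10](c1cnc(-c2ccc3c(cc[nH]3)c2)cc1)=[O:3].[OH:2][C:9]([C@H]1[N:5](CCC1)/[CH:4]=[CH:11]\C)=O>>[C@@H:11](C)([C@H:10](c1cnc(cc1)-c1ccc2[nH]ccc2c1)[OH:3])/[CH:4]=[N+:5]1/[C@H]([C:9]([O-:2])=O)CCC1`. C10 is an aldehyde carbon, double-bonded to O3 and attached to a pyridine ring that carries an indole unit. C11 bears a methyl group and is double-bonded to C4. C4 is bonded to N5, the nitrogen of a pyrrolidine ring, and the ring carbon next to N5 holds the carboxylic acid group, with H2 on O2.

Setting the two sides next to each other, we see that C10-C11 forms, O3-H2 forms and H2-O2 breaks. C4-C11 turns into a single bond, N5-C4 rises to a double bond and O3-C10 falls to a single bond. The product has a formal positive charge on N5 and a formal negative charge on O2. What happens here is an addition of a proline enamine to an aldehyde.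

How high is the barrier of this step? Which energy do we mean when we quote it, and from which zero do we count?

We need a convention for the board: the zero is the separate molecules, in gas-phase electronic energy, save where noted. Both geometries and energies were produced by OrbMol v2 (a neural network potential). For our step the calculation returns a barrier of 6.0 kcal/mol, in electronic energy, above the separated molecules. The barrier rests on a single initial conformer.

Now we turn to the next kind of energy that we have. The treatment of low modes after Grimme places each vibration's entropy between that of a harmonic oscillator and that of a free rotor, the softer the vibration the closer to the rotor, while zero-point energy and enthalpy stay harmonic. The barrier measured from the separate molecules climbs by 15.9 kcal/mol when free energy (298 K and 1 atm, Grimme's treatment of low modes) is used instead of electronic energy. We write beside the first entry a barrier of 21.9 kcal/mol, in free energy, above the isolated molecules.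

What happens when we move the zero? Two partners offer us two places to count from. The electronic barrier is 9.6 kcal/mol higher from the two partners' complex than from the separated molecules. The entry for that zero is a barrier of 15.6 kcal/mol, in electronic energy, above the partners' complex. Next to it we note a barrier of 16.6 kcal/mol, in free energy, above the complex of both partners.

Where does the step lead? This step has a 4.1 kcal/mol reaction energy, in electronic energy, from one end of the path to the other (the zero here is the complex, not the separate molecules). The potential imitates ωB97M-V in def2-TZVPD. The energy of the saddle point was lowered by three tenths of a kcal/mol, a correction fitted to DFT on similar steps. Zero-point energy is not part of the electronic energies, and a hydrogen moves in this step.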